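Look at the pair as drawn: `C1CC1[C:6]([CH:4]=[CH2:8])=[CH2:7].FC(F)[CH:5]=[O:3]>>FC(F)[C@@H:5]1[CH2:7][C:6](C2CC2)=[CH:4][CH2:8][O:3]1`. On the left partner, C6 carries the cyclopropyl group and is bonded to both C7 and C4, so the ring sits on an inner carbon of the two joined double bonds. C7 and C8 are the two methylene ends. On the right partner, the aldehyde carbon C5 is double-bonded to O3 and carries the difluoromethyl group. The step drawn here, read from left to right, is a hetero-Diels-Alder reaction of a diene with a heterodienophile. Two bonds must form, C7-C5 and C8-O3, and that closes a ring of six atoms. C6-C4 rises to a double bond. C7-C6 drops to a single bond, C4-C8 drops to a single bond and C5-O3 drops to a single bond.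

The forecaster reasoned that the cyclopropyl group would act as a donor toward the diene. It reasoned that the two fluorines would make the aldehyde a much stronger acceptor. Such a pairing should have a lower barrier than an all-carbon reaction between unactivated partners. Trading a carbon-oxygen pi bond for sigma bonds should still cost something, and the diene would have to adopt its planar cisoid form. For the reaction energy, the forecaster expected a gain from trading pi bonds for sigma bonds. It thought the strong carbon-oxygen pi bond would keep that gain below an all-carbon case. It also thought cyclopropyl conjugation would stabilise the new double bond.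

How high is the climb? Unless something else is named, an energy here is an electronic energy at ωB97M-V/def2-TZVP on geometries from B3LYP-D3(BJ)/def2-SVP in the gas phase and a barrier is counted from the separated molecules. For this saddle point the calculation gives a barrier of 15.9 kcal/mol above the separated molecules, in electronic energy at ωB97M-V/def2-TZVP//B3LYP-D3(BJ)/def2-SVP in the gas phase. The blind forecast of 17.0 kcal/mol for the barrier in electronic energy above the separated molecules at ωB97M-V/def2-TZVP//B3LYP-D3(BJ)/def2-SVP in the gas phase came out 1.1 kcal/mol too high, which counts as a hit.

That figure is bare electronic energy, and the other kinds of energy come next. With zero-point energy counted in, the saddle point stands at a barrier of 17.8 kcal/mol above the separated molecules, in electronic energy with zero-point energy at ωB97M-V/def2-TZVP//B3LYP-D3(BJ)/def2-SVP in the gas phase. Enthalpy brings a barrier of 16.9 kcal/mol above the separated molecules, in enthalpy at ωB97M-V/def2-TZVP//B3LYP-D3(BJ)/def2-SVP in the gas phase.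

The activation figure that goes into a reaction rate is the gap between the saddle point and the starting molecules, with heat and disorder counted in.

Its first form here is a barrier of 31.4 kcal/mol above the separated molecules, in free energy (harmonic, 1 atm) at ωB97M-V/def2-TZVP//B3LYP-D3(BJ)/def2-SVP in the gas phase. The same switch shows up on the method used for the geometries: at B3LYP-D3(BJ)/def2-SVP in the gas phase, free energy (harmonic, 1 atm) in place of electronic energy raises the barrier, counted from the separated molecules, by 15.5 kcal/mol. Treating the low modes after Grimme yields a barrier of 31.9 kcal/mol above the separated molecules, in free energy (low modes after Grimme, 1 atm) at ωB97M-V/def2-TZVP//B3LYP-D3(BJ)/def2-SVP in the gas phase. With the standard state changed, the harmonic treatment yields a barrier of 29.5 kcal/mol above the separated molecules, in free energy (harmonic, 1 M) at ωB97M-V/def2-TZVP//B3LYP-D3(BJ)/def2-SVP in the gas phase. The Grimme treatment on that same standard state yields a barrier of 30.0 kcal/mol above the separated molecules, in free energy (low modes after Grimme, 1 M) at ωB97M-V/def2-TZVP//B3LYP-D3(BJ)/def2-SVP in the gas phase.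

Now keep the structures and swap the method. Level after level on the same structures (the saddle point and the minima on both sides, from B3LYP-D3(BJ)/def2-SVP), the barrier in electronic energy above the separated molecules in the gas phase reads 9.8 kcal/mol at B3LYP-D3(BJ)/def2-SVP, 7.7 kcal/mol at PBE0-D3(BJ)/def2-SVP, 10.8 kcal/mol at PBE0-D3(BJ)/def2-TZVP, 13.1 kcal/mol at ωB97X-D/def2-SVP and 15.9 kcal/mol at ωB97M-V/def2-TZVP. Each method can also be set against the one that made the geometries. First, in electronic energy in the gas phase, the change from B3LYP-D3(BJ)/def2-SVP to PBE0-D3(BJ)/def2-SVP//B3LYP-D3(BJ)/def2-SVP lowers the barrier, counted from the separated molecules, by 2.1 kcal/mol. Next, in electronic energy in the gas phase, the change from B3LYP-D3(BJ)/def2-SVP to PBE0-D3(BJ)/def2-TZVP//B3LYP-D3(BJ)/def2-SVP moves the barrier, counted from the separated molecules, by 1.0 kcal/mol: the two values count as about the same. Finally, in electronic energy in the gas phase, the change from B3LYP-D3(BJ)/def2-SVP to ωB97X-D/def2-SVP//B3LYP-D3(BJ)/def2-SVP raises the barrier, counted from the separated molecules, by 3.3 kcal/mol.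

That leaves the place where the step leads. The path closes with a reaction energy of -30.5 kcal/mol between the minima at the two ends of the path, in electronic energy at ωB97M-V/def2-TZVP//B3LYP-D3(BJ)/def2-SVP in the gas phase. The geometry's own method gives a reaction energy of -29.1 kcal/mol between the minima at the two ends of the path, in electronic energy at B3LYP-D3(BJ)/def2-SVP in the gas phase. The full trip ends with a reaction energy of -34.9 kcal/mol between the separate, relaxed molecules of the two sides, in electronic energy at ωB97M-V/def2-TZVP//B3LYP-D3(BJ)/def2-SVP in the gas phase. The blind forecast of -22.0 kcal/mol for the reaction energy in electronic energy between the separate, relaxed molecules of the two sides at ωB97M-V/def2-TZVP//B3LYP-D3(BJ)/def2-SVP in the gas phase came out 12.9 kcal/mol too high.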